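Before any number is trusted, what do the structures themselves say? The reactant `[H]/N=[C:8](\[N:4]=[CH:6]\C)[C:9](/N)=[N:3]/[H]` is a chain. C6 carries a methyl group and the hydrogen H6, and it is doubly bonded to N4. N4 is singly bonded to C8, which also carries an imine nitrogen with its own hydrogen. C8 is joined to C9, and C9 bears an amino group and the imine nitrogen N3. The products are `C[C:6]#[N:4]` and `N=[C:8]=[C:9](N)[NH2:3]`. To get from one side to the other, H6 must leave C6 and arrive at N3: C6-H6 breaks and N3-H6 forms. The chain must also come apart, so N4-C8 breaks. In the drawn structures C6-N4 rises to a triple bond, C9-C8 rises to a double bond, and C9-N3 drops to a single bond. At the saddle point the reacting atoms form a ring of six atoms: N3, H6, C6, N4, C8 and C9.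

The saddle point and the minima on both sides of it were optimised at B3LYP-D3(BJ)/def2-SVP in the gas phase; every other level is a single point on those geometries. What has to be known before a barrier means anything? Its convention: barriers are counted from the minimum at the reactant end of the path; unless something else is named they are given in electronic energy, in the gas phase, at B3LYP-D3(BJ)/def2-SVP.

How high is the barrier at the geometry's own level, and what do the other two levels make of the same stationary points? For this fragmentation, the barrier in electronic energy above the minimum at the reactant end of the path in the gas phase, always with the saddle point and the minima on both sides as optimised at B3LYP-D3(BJ)/def2-SVP, comes to 67.1 kcal/mol at B3LYP-D3(BJ)/def2-SVP, 67.1 kcal/mol at B3LYP/def2-SVP and 72.1 kcal/mol at ωB97M-V/def2-TZVP.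

What does the fragmentation cost between the two end minima? At the geometry's own level the calculation gives a reaction energy in electronic energy between the minima at the two ends of the path at B3LYP-D3(BJ)/def2-SVP in the gas phase that comes to 35.0 kcal/mol. The second level yields a reaction energy in electronic energy between the minima at the two ends of the path at B3LYP/def2-SVP//B3LYP-D3(BJ)/def2-SVP in the gas phase that comes to 33.6 kcal/mol. The third level yields a reaction energy in electronic energy between the minima at the two ends of the path at ωB97M-V/def2-TZVP//B3LYP-D3(BJ)/def2-SVP in the gas phase that comes to 31.2 kcal/mol.

How far does each of the other levels stand from the geometry's own for the barrier? Taking them in the same order, going from B3LYP-D3(BJ)/def2-SVP to B3LYP/def2-SVP//B3LYP-D3(BJ)/def2-SVP, in electronic energy in the gas phase, moves the barrier, counted from the minimum at the reactant end of the path, by 0.0 kcal/mol, which counts as about the same. For the remaining level, going from B3LYP-D3(BJ)/def2-SVP to ωB97M-V/def2-TZVP//B3LYP-D3(BJ)/def2-SVP, in electronic energy in the gas phase, raises the barrier, counted from the minimum at the reactant end of the path, by 5.1 kcal/mol.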